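What sits on the reacting atoms of `[CH2:9]=[CH:12][CH2:5][O:6][c:1]1[cH:2][cH:7][c:4](CC)[cH:8][cH:13]1`? C1 is a ring carbon bearing O6, and O6 carries an allyl group through the methylene carbon C5. C5 is bonded to the methine carbon C12, and C12 is double-bonded to the terminal methylene carbon C9. Next to C1 stands C2, a ring carbon with one hydrogen and no other group. C7 joins C2 to C4, and C4, across the ring from C1, carries the ethyl group. The allyl carbons carry no substituent.

What has to change? C2-C9 forms and O6-C5 breaks. C1-O6 rises to a double bond, C5-C12 rises to a double bond, and C12-C9 drops to a single bond. The allyl group therefore ends up on C2, attached through the carbon that was its far end, and C2, C1, O6, C5, C12 and C9 make up the reacting ring.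

Is there a fork in the bonds at all? C2-C9 forms and O6-C5 breaks on both paths, and the paths go by the name of their shape. One passes through a chair transition state and ends at `[CH2:5]=[CH:12][CH2:9][C@H:2]1[CH:7]=[C:4](CC)[CH:8]=[CH:13][C:1]1=[O:6]`. The other passes through a boat transition state and ends at `[CH2:5]=[CH:12][CH2:9][C@@H:2]1[CH:7]=[C:4](CC)C=C[C:1]1=[O:6]`. As drawn, these two products are mirror images, but the sense shown for the new stereocentre at C2 is arbitrary: each path gives both enantiomers.

What could a difference of shape alone do, judged from the structures? The forecaster reasoned that the ethyl group at C4 was too remote to tell the two shapes apart. It reasoned that the unsubstituted allyl carbons would add nothing to invert the preference. The forecaster argued that the boat would bring eclipsing of C5 and C9 against the ring bonds. The forecaster expected that the chair path would have the lower barrier. It also expected that the gap would be smaller than in an open-chain rearrangement because the ring would fix part of the reacting array.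

For the energies, the level is ωB97M-V/def2-TZVP//B3LYP-D3(BJ)/def2-SVP in the gas phase and the energies are given in electronic energy, unless something else is named; a barrier is counted from the reactant at its lowest located minimum. The blind forecast that the chair path would have the lower barrier holds: the barrier in electronic energy above the reactant at its lowest located minimum at ωB97M-V/def2-TZVP//B3LYP-D3(BJ)/def2-SVP in the gas phase on the chair path, 40.1 kcal/mol, is lower than that on the boat path, 45.0 kcal/mol. As for the size of the gap, the blind forecast of 3.0 kcal/mol for the gap by which the chair path would lie below the other, both barriers taken in electronic energy above the reactant at its lowest located minimum at ωB97M-V/def2-TZVP//B3LYP-D3(BJ)/def2-SVP in the gas phase, came out 1.9 kcal/mol too small, which counts as a hit.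

Which shape comes out ahead, and by what margin? The chair path is favoured over the boat path, of the paths computed; the barrier in electronic energy above the reactant at its lowest located minimum at ωB97M-V/def2-TZVP//B3LYP-D3(BJ)/def2-SVP in the gas phase of the boat path lies 4.9 kcal/mol above that of the chair path.

What of the end points of the two paths? Between the reactant and the two products, the reaction energy in electronic energy between the separate, relaxed molecules of the two sides at ωB97M-V/def2-TZVP//B3LYP-D3(BJ)/def2-SVP in the gas phase on the chair path, 8.4 kcal/mol, and that on the boat path, 8.4 kcal/mol, are about the same.

Next come the transition states, and a sceptic wants to know how far each has travelled. Charges are IAO charges and bond orders are Wiberg bond orders in the IAO basis, at B3LYP-D3(BJ)/def2-SVP. The transition state is central in both paths. Which of the two bonds has moved further on each path? For the pair of changing bonds, O6-C5 is further along than C2-C9 at the chair transition state, and O6-C5 is further along than C2-C9 at the boat transition state.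

Do the two shapes differ in bond progress or in the charges on the reacting atoms? The two paths are about the same in the share of its change in bond order that C2-C9 has made, the share of its change in bond order that O6-C5 has made, the charge on C2, the charge on O6, the charge on C5 and the charge on C9, all at the transition state.

How far does the gap hang on the method? A final check uses the method of the geometries: the barrier in electronic energy above the reactant at its lowest located minimum at B3LYP-D3(BJ)/def2-SVP in the gas phase on the boat path, 37.9 kcal/mol, is higher than that on the chair path, 34.3 kcal/mol.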